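`COc1ccc([C:3]2=[CH:9][CH2:5][C:7](=O)[O:8][CH2:1]2)cc1`

The para-methoxyphenyl group stands on C3 of `COc1ccc([C:3]2=[CH:9][CH2:5][C:7](=O)[O:8][CH2:1]2)cc1`, and it is the one carbon group attached to the reacting atoms from outside the ring. C3 carries this aryl group, is doubly bonded to C9, is singly bonded to C1, and bears no hydrogen. Next to it, C9 bears one hydrogen, while C5 and C1 are methylene carbons. C5 stands between C9 and the carbonyl carbon C7, and C1 stands between C3 and the ring oxygen O8. C7 carries the carbonyl oxygen outside the ring and is singly bonded to O8, which makes this the ester group of the molecule. The ring holds six members: five carbons and one oxygen. The methoxy group stands on the benzene ring, para to the carbon attached to C3, and is bonded to none of the reacting atoms.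

In this step the ring comes apart at two single bonds: C5-C7 breaks and C1-O8 breaks. C7 departs with O8 and the carbonyl oxygen as carbon dioxide, `O=[C:7]=[O:8]`, in which O8-C7 rises to a double bond. In the remaining chain of four carbons, C5-C9 rises to a double bond, C3-C1 rises to a double bond, and C9-C3 drops to a single bond. The organic product is the diene `[CH2:5]=[CH:9][C:3](=[CH2:1])c1ccc(OC)cc1`, with its chain running C5, C9, C3, C1. C5 and C1 are its two methylene ends, each still bearing two hydrogens, and C9 keeps its one hydrogen. The para-methoxyphenyl group stays on C3, now an inner carbon of the diene, and the methoxy group stays in its para position on the benzene ring.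

34 reactions that we have computed ourselves make up a card of this reaction's class: each, as drawn, a retro-hetero-Diels-Alder loss of carbon dioxide from a 3,6-dihydro-2-pyranone to a diene, each with a path that joins its two ends; all of them start from a 3,6-dihydro-2-pyranone with a group at position 5. The level is ωB97M-V/def2-TZVP//B3LYP-D3(BJ)/def2-SVP in the gas phase, the energies are electronic, and a barrier counts from the minimum at the reactant end of the path. Eight of ten barriers of the card lie between 44.6 kcal/mol and 47.2 kcal/mol; the median is 46.3 kcal/mol. The card's test on itself: each member is left out in turn and given the median of the others; the mean absolute error is 0.8 kcal/mol, and 85% of the estimates lie within two kcal/mol. This reaction's own estimate, made without it, is 46.3 kcal/mol. Its calculated barrier is 46.5 kcal/mol. This barrier lies inside the span in which eight of ten of the card's barriers lie. The estimate is 0.2 kcal/mol too low; this miss is smaller than the card's mean error, 0.8 kcal/mol. At the saddle point, C5-C7: between 1.77 Å and 1.82 Å in eight of ten of the card's reactions, 1.79 Å by the card's estimate, 1.79 Å in the calculation; C1-O8: between 2.13 Å and 2.18 Å in eight of ten of the card's reactions, 2.16 Å by the card's estimate, 2.17 Å in the calculation. The saddle point is central, judged by how far the bond changes have come.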